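`CC(=O)[N-:6]/[N+:7](C)=[N:5]/C.C1CC1[CH:2]=[CH2:9]>>CC(=O)[N:6]1[N:7](C)[N:5](C)[C@@H:2](C2CC2)[CH2:9]1`

`CC(=O)[N-:6]/[N+:7](C)=[N:5]/C.COC(=O)O[CH:2]=[CH2:9]>>COC(=O)O[C@@H:2]1[N:5](C)[N:7](C)[N:6](C(C)=O)[CH2:9]1`

The pair shown is made of two reactions of a single class: each time, from left to right as drawn, a 1,3-dipolar cycloaddition of an azimine to an alkene.

In the cyclopropyl member and the methoxycarbonyloxy member alike, the left-hand side holds the same azimine, a chain of three nitrogen atoms, N6, N7 and N5. N6 carries an acetyl group and a formal negative charge, N7 a methyl group and a formal positive charge, and N5 a methyl group; N5 and N7 are joined by a double bond. The other molecule on the left-hand side is an alkene with the double bond C2-C9, in which C9 is an unsubstituted methylene end. The right-hand side of each member is a single molecule, built on a five-membered ring of N5, N7, N6, C9 and C2, and its nitrogen atoms carry no formal charge. This ring holds two bonds that the left-hand side lacks: N5-C2 and N6-C9 form. No bond is gone entirely: N5-N7 drops to a single bond and C2-C9 drops to a single bond.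

The one group changed from one member to the other stands on C2, an atom whose bonds change. In the cyclopropyl member it is a three-membered carbon ring, attached to C2 through one of its ring carbons; in the methoxycarbonyloxy member it is attached to C2 through an oxygen atom, and that oxygen is bonded to a carbonyl carbon bearing a methoxy group. On the left-hand side the group stands on the alkene carbon C2; on the right-hand side it stands on the ring carbon C2, next to N5 and C9.

A difference of 1.0 kcal/mol or less is too close to call; above that, the lower reaction energy is the more negative or less positive one; both reaction energies are defined alike: the difference between the separate, relaxed molecules of the two sides, with the left-hand side subtracted; reactants and products keep the structures optimised at B3LYP-D3(BJ)/def2-SVP, at whichever level their energy is computed; only the level changes; the reaction energies stay electronic and in the gas phase. The cyclopropyl member's reaction energy at M06-2X/def2-TZVP amounts to -47.8 kcal/mol, the methoxycarbonyloxy member's to -53.6 kcal/mol; the difference comes to 5.8 kcal/mol, and the lower value belongs to the methoxycarbonyloxy member. At ωB97M-V/def2-TZVP the reaction energy of the cyclopropyl member is -49.9 kcal/mol and that of the methoxycarbonyloxy member -56.0 kcal/mol: the methoxycarbonyloxy member is lower in reaction energy by 6.1 kcal/mol. Subtracting the cyclopropyl member's reaction energy from the methoxycarbonyloxy member's gives the energy of a formal exchange: the methoxycarbonyloxy member's reaction forwards, the cyclopropyl member's backwards. On going from M06-2X/def2-TZVP to ωB97M-V/def2-TZVP the reaction energy of the cyclopropyl member shifts by -2.1 kcal/mol, the one of the methoxycarbonyloxy member by -2.4 kcal/mol; the difference was -5.8 kcal/mol and becomes -6.1 kcal/mol: a change of 0.3 kcal/mol. Within the class (300 counted pairs from 222 reactions), the median sizes are 2.0 kcal/mol for the shift of a reaction energy and 0.4 kcal/mol for the change of a difference; in eight pairs out of ten the change stays at 0.7 kcal/mol or less; a lower member can be named at M06-2X/def2-TZVP in 226 pairs: at ωB97M-V/def2-TZVP the same member is lower in 219, the other in none, and the call is too close in 7; the pairs counted for the class include this pair. If a further pair from the class is to be judged, take the difference at ωB97M-V/def2-TZVP to be its value at M06-2X/def2-TZVP: within 0.7 kcal/mol of that value eight times out of ten; in 219 of the 226 ranked pairs the lower member stays the same; a difference changes by 0.4 kcal/mol in the median, a reaction energy on its own shifts by 2.0 kcal/mol: at least twice as much; the 0.7 kcal/mol reflects how the differences scatter, not how accurate either level is. This pair: a change of 0.3 kcal/mol in the difference, within the 0.7 kcal/mol that covers eight pairs in ten; at M06-2X/def2-TZVP as at ωB97M-V/def2-TZVP, the lower reaction energy belongs to the methoxycarbonyloxy member.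

How often such an estimate holds was counted on some computed cases of the class; for further cases it may hold less often.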